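`c1(SCc2ccc(Br)cc2)n[c:6](c(c(n1)C)C)[O-:9].C[CH2:5][Br:3]`

We have two bonds to watch, O9-C5 and C5-Br3, in `c1(SCc2ccc(Br)cc2)n[c:6](c(c(n1)C)C)[O-:9].C[CH2:5][Br:3]>>C[CH2:5][O:9][c:6]1c(C)c(nc(SCc2ccc(Br)cc2)n1)C.[Br-:3]`. O9-C5 forms, and C5-Br3 breaks. C5 is the methylene carbon of the bromoethane, and O9 is the oxygen on ring carbon C6 of the substrate. O9 carries the formal negative charge on the left of the arrow; Br3 carries it on the right, as bromide. The second bromine, on the benzyl ring at sulfur, keeps its bond on both sides. The change drawn is a substitution of halide by an aryloxide.

What do we mean when we say the barrier of this one saddle point? How high is it, what happens to that figure when we change the kind of energy, and what happens when we move the zero? Let us fix our terms: counting starts at the separated molecules, in gas-phase electronic energy, if nothing else is said. The energies and structures were produced by OrbMol v2 (a neural network potential).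

Our first entry on the board is a barrier of 5.0 kcal/mol, in electronic energy, above the isolated molecules. Our second entry, for another kind of energy, is a barrier of 18.0 kcal/mol, in free energy (low modes after Grimme, at 298 K and 1 atm), above the separate molecules. In that treatment each vibration's entropy lies between that of a harmonic oscillator and that of a free rotor, the softer the vibration the closer to the rotor, while zero-point energy and enthalpy stay harmonic. The barrier counted from the separate molecules rises by 13.0 kcal/mol as free energy takes the place of electronic energy. The path started from one starting conformer.

Now we move the zero. Where can a count begin for two partners? Our third entry, for the same saddle point, is a barrier of 16.8 kcal/mol, in electronic energy, above the partners' complex. Counting from the complex of both partners instead of the separated molecules adds 11.8 kcal/mol to the electronic barrier. Our fourth entry, in free energy, is a barrier of 17.3 kcal/mol, in free energy, above the complex of the two partners. The potential imitates ωB97M-V with def2-TZVPD.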